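`CC(C)(C)[C+]([CH:8]=[CH2:5])[CH:7]=[CH2:4]>>CC(C)(C)C1=[CH:7][CH2:4][CH2:5][CH+:8]1`

`CC(C)[C+]([CH:8]=[CH2:5])[CH:7]=[CH2:4]>>CC(C)C1=[CH:7][CH2:4][CH2:5][CH+:8]1`

One class holds both reactions shown: taken from left to right as drawn, either one is a 4 pi electrocyclic ring closure of a pentadienyl cation.

The tert-butyl member and the isopropyl member share one carbon framework. On the left-hand side of each stands an open-chain cation whose positively charged carbon carries two vinyl arms, one with the double bond C5-C8 and the other with the double bond C7-C4. On the right-hand side of each stands a cation with a five-membered ring. The right-hand side has the new bond C5-C4, which is absent on the left-hand side. The double bonds C5-C8 and C7-C4 are gone, and each of these pairs is joined by a single bond on the right-hand side. A new double bond joins C7 to the carbon that carries the group. The formal positive charge stands on that carbon on the left-hand side and on C8 on the right-hand side. The changed group is tert-butyl in the tert-butyl member and isopropyl in the isopropyl member. On both sides it is attached to that same carbon, which is bonded to C7 and C8 and lies two bonds from C4 and from C5.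

Gas phase and electronic energy are common to the four reaction energies; lower means further towards the negative; at 1.0 kcal/mol or less apart, two reaction energies are too close to call; structures are not part of the comparison: reactants and products are those optimised at B3LYP-D3(BJ)/def2-SVP for both levels; a reaction energy is, for both members, the difference between the reactant and the product, each at its lowest located minimum, left-hand side subtracted from right-hand side. Taken at B3LYP/def2-SVP, the reaction energy is -20.4 kcal/mol in the tert-butyl member's case and -18.6 kcal/mol in the isopropyl member's, so that the tert-butyl member lies 1.8 kcal/mol lower. At B3LYP-D3(BJ)/def2-SVP the tert-butyl member shows a reaction energy of -19.5 kcal/mol, the isopropyl member one of -18.1 kcal/mol; the tert-butyl member's reaction energy is the lower of the two, by 1.4 kcal/mol. The isopropyl member's reaction energy less the tert-butyl member's equals the energy of an exchange on paper, in which the isopropyl member's reaction runs forwards and the tert-butyl member's backwards. The step from B3LYP/def2-SVP to B3LYP-D3(BJ)/def2-SVP changes the reaction energy of the tert-butyl member by +0.9 kcal/mol and that of the isopropyl member by +0.5 kcal/mol; the difference between the two changes by 0.4 kcal/mol, from +1.8 kcal/mol to +1.4 kcal/mol. In this class, where 44 pairs of 31 reactions are counted, a pair's difference changes by a median of 0.4 kcal/mol, against 0.7 kcal/mol for a reaction energy alone, both as sizes; in eight pairs out of ten the change is 0.8 kcal/mol or less; of 42 pairs with a lower member at B3LYP/def2-SVP, that member is still the lower at B3LYP-D3(BJ)/def2-SVP in 42, the other one in none, and the call is too close in none; this pair was itself counted. For a pair of the class that was not counted, take the difference as it stands at B3LYP/def2-SVP and use that value at B3LYP-D3(BJ)/def2-SVP: eight pairs out of ten stay within 0.8 kcal/mol; the ranking is kept in 42 of 42 ranked pairs; for a single reaction energy the median shift is 0.7 kcal/mol, above the difference's 0.4 kcal/mol yet under two times that; agreement between the two settings is counted; the accuracy of either level is a separate matter. This pair's own difference changes by 0.4 kcal/mol between the two settings, within the rule's 0.8 kcal/mol; and the tert-butyl member keeps the lower reaction energy from B3LYP/def2-SVP to B3LYP-D3(BJ)/def2-SVP.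

How often such an estimate holds was counted on some computed cases of the class; for further cases it may hold less often.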